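`COCc1ccc([C:6]#[N+:5][S-:9])cc1.Br[C:4]#[CH:1]>>COCc1ccc(-[c:6]2[n:5][s:9][cH:1][c:4]2Br)cc1`

`CCC(=O)c1ccc([C:6]#[N+:5][S-:9])cc1.Br[C:4]#[CH:1]>>CCC(=O)c1ccc(-[c:6]2[n:5][s:9][cH:1][c:4]2Br)cc1`

Taken from left to right as drawn, the one reaction is a 1,3-dipolar cycloaddition of a nitrile sulfide to an alkyne and so is the other.

The single change between the two structures is one group on the benzene ring: the methoxymethyl member bears a methoxymethyl group there, a methylene carbon joined to the ring and to a methoxy oxygen, and the propanoyl member bears a propanoyl group, a carbonyl carbon joined to the ring and to an ethyl group. The left-hand side of each reaction holds two molecules. One is the aryl nitrile sulfide, in which C6 stands on the benzene ring and is triple-bonded to N5, and N5 is bonded to S9, with a formal positive charge on N5 and a formal negative charge on S9. The other is bromoethyne, with bromine on C4, hydrogen on C1 and a triple bond C4-C1. The right-hand side of each reaction holds one molecule, with a five-membered ring in which nitrogen and sulfur are adjacent. That ring runs C6, N5, S9, C1, C4 and back to C6, with the aryl group on C6. In both reactions two bonds form, C6-C4 and S9-C1, and no bond is broken outright. The triple bonds C6-N5 and C4-C1 drop to double bonds in the ring as drawn, and the formal charges on N5 and S9 are gone. On both sides of each reaction the changed group occupies the ring carbon para to the ring carbon that bears C6, and the whole benzene ring lies between that group and the atoms whose bonds change.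

Neither the kind of energy nor the medium changes: each number is an electronic reaction energy in the gas phase; reaction energies are ranked with their signs, the more negative being the lower, and not ranked at 1.0 kcal/mol or less apart; both reaction energies are defined alike: the difference between the separate, relaxed molecules of the two sides, with the left-hand side subtracted; the same structures, those optimised at B3LYP-D3(BJ)/def2-SVP, are used at both levels. Taken at M06-2X/def2-TZVP, the reaction energy is -82.5 kcal/mol in the methoxymethyl member's case and -83.5 kcal/mol in the propanoyl member's: too close to call, the difference being 1.0 kcal/mol. The methoxymethyl member has a reaction energy of -89.8 kcal/mol at ωB97M-V/def2-TZVP, the propanoyl member one of -90.9 kcal/mol; the difference comes to 1.1 kcal/mol, and the lower value belongs to the propanoyl member. The propanoyl member's reaction energy less the methoxymethyl member's equals the energy of an exchange on paper, in which the propanoyl member's reaction runs forwards and the methoxymethyl member's backwards. On going from M06-2X/def2-TZVP to ωB97M-V/def2-TZVP the reaction energy of the methoxymethyl member shifts by -7.3 kcal/mol, the one of the propanoyl member by -7.4 kcal/mol; with its sign, the difference is -1.0 kcal/mol before and -1.1 kcal/mol after the change, 0.1 kcal/mol apart. The count for this class covers 363 pairs built from 281 reactions: by size, reaction energies shift by 7.0 kcal/mol in the median and differences change by 0.2 kcal/mol; eight in ten differences change by no more than 0.6 kcal/mol; 195 pairs can be ranked at M06-2X/def2-TZVP, and at ωB97M-V/def2-TZVP the ranking is unchanged in 185, reversed in none and lost, as too close, in 10; this pair was itself counted. If the pair is a new one of this class, carry the difference at M06-2X/def2-TZVP over unchanged; eight times out of ten the difference at ωB97M-V/def2-TZVP lies within 0.6 kcal/mol of that; the lower member stays the lower in 185 of 195 pairs that can be ranked; for a single reaction energy the median shift is 7.0 kcal/mol, two times the difference's 0.2 kcal/mol or more; the accuracy of either level is not what these counts test. Held against that rule, this pair's difference changes by 0.1 kcal/mol, within the rule's 0.6 kcal/mol; and a ranking is possible at ωB97M-V/def2-TZVP (the propanoyl member lower) but not at M06-2X/def2-TZVP.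

How often such an estimate holds was counted on some computed cases of the class; for further cases it may hold less often.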